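For the step below, what do two kinds of calculation give for the barrier, where does this step stand among the steps of its class, and what allowance carries over to a next step of that class? In `[H]/[O+:7]=[C-:3]/[CH:5](C)/[C:4](C)=C/N>>C[C:4](=C\N)/[C:3]([OH:7])=[CH:5]\C`, a methyl group sits on each of C4 and C5, and C4 also carries a double bond to a carbon bearing an amino group. A class here gathers steps in which the same bonds change; in this step a carbon-carbon bond forms, a carbon-carbon bond breaks, a carbon-carbon single bond becomes a double bond and a carbon-oxygen double bond becomes a single bond; its fellow members are steps that start from one molecule, from a public data set, recomputed here. The sorting looks at the changing bonds and at which of them share an atom, at nothing beyond in the molecule; the members hold up to 10 non-hydrogen atoms. The reactant is one open-chain molecule, a hydroxycarbene written with separated charges. C3 has two neighbours, O7 and C5, and is drawn with a negative formal charge. O7 is double-bonded to C3 and bears one hydrogen and a positive formal charge. C5 links C3 to C4 and bears one hydrogen. C4-C5 breaks and C3-C4 forms in the same step, which carries the alkenyl group headed by C4 from C5 over to C3. C3-O7 drops to a single bond, and C3-C5 rises to a double bond. At the saddle point, three of the four labelled atoms, C3, C4 and C5, form a ring, and O7 lies outside it. The product is a dienol with no formal charges: C3 now bears a hydroxyl group and C4, and C4 is bonded to C3 in place of C5. Gas phase, electronic energies, barriers from the minimum at the reactant end of the path; the geometries come from B3LYP-D3(BJ)/def2-SVP. At M06-2X/def2-TZVP this step's barrier is 23.5 kcal/mol, at ωB97M-V/def2-TZVP 26.0 kcal/mol: a move by +2.5 kcal/mol. Over 62 steps of the class, computed alike, that change has a median of +1.8 kcal/mol; its middle eight tenths run from +1.2 kcal/mol to +3.1 kcal/mol: this step lies inside that span. What carries over to a next step computed alike is the barrier at M06-2X/def2-TZVP plus the class's median, with an allowance of 1.3 kcal/mol, as an estimate of the barrier at ωB97M-V/def2-TZVP: it held in eight of ten or more of these steps. This step itself: 23.5 kcal/mol at M06-2X/def2-TZVP against 26.0 kcal/mol at ωB97M-V/def2-TZVP, 2.5 kcal/mol apart; with the median added 25.3 kcal/mol, 0.7 kcal/mol apart: within the allowance. This step is itself among the 62 steps counted.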